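Let us begin with what the forecaster had on the board: the structures, the bonds that change, the level, the medium and the question put to it. It had no number from the calculation, and for the moment neither do we. Here is the step as drawn: `CC(C)C/[CH:6]=[CH:5]\[O:9][CH2:8][C:2]#[CH:3]>>CC(C)C[C@H:6]([CH:3]=[C:2]=[CH2:8])[CH:5]=[O:9]`. The step drawn here, read from left to right, is a propargyl Claisen-type [3,3]-sigmatropic rearrangement to an allene.

Let us read the left side slowly. An isobutyl chain sits on C6, and C6 is double-bonded to C5. C5 carries O9, and O9 is joined to the methylene carbon C8. C8 is joined to C2, which is triple-bonded to the terminal carbon C3. On the right side, C6 carries the isobutyl chain, the aldehyde carbon C5 and a new bond to C3, while C3, C2 and C8 make up an allene with C8 as its methylene end. So C6-C3 forms and O9-C8 breaks. C5-O9 rises to a double bond, and C6-C5 drops to a single bond. C8-C2 rises to a double bond, and C2-C3 is triple on the left and double on the right. At the transition state the reacting atoms form a ring of six atoms: C6, C5, O9, C8, C2 and C3.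

What can we reason out with only this much on the board? The forecaster reasoned that a pericyclic shift would create no strong charges. It expected a barrier of the ordinary aliphatic kind, with no dramatic lowering from a substituent. The forecaster judged that the isobutyl chain on C6 would have little electronic influence. It reasoned that an alkyne terminus would be stiffer and less polarizable than an alkene, and it expected this to keep the barrier a little above that of the simplest allyl vinyl ether. The forecaster guessed one length for C6-C3 and one for O9-C8 at the transition state. It pictured both bonds roughly midway between their reactant and product values in bond order, and it concluded that the transition state would be central.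

That is as far as the drawing takes us, so let us open the calculation. Unless something else is named, an energy here is an electronic energy at B3LYP-D3(BJ)/def2-TZVP on geometries from B3LYP-D3(BJ)/def2-SVP in the gas phase, and a barrier is counted from the minimum at the reactant end of the path.

The saddle point that the calculation locates carries a single imaginary frequency of 520i cm-1, and along the path the bonds change in one stage. We can watch the two main bonds in that motion. Of the stretching of the two forming and breaking bonds in the imaginary mode, O9-C8 makes up 63%, and of the stretching of the two forming and breaking bonds in the imaginary mode, C6-C3 makes up 37%.

How high is the climb? Let us take the surrounding medium as our opening question. In the calculation, going from the gas phase to the SMD (solvation model based on density) continuum model of acetonitrile at B3LYP-D3(BJ)/def2-SVP, in electronic energy, moves the barrier, counted from the reactant at its lowest located minimum, by 0.1 kcal/mol, which counts as about the same. For the second medium, going from the gas phase to the SMD (solvation model based on density) continuum model of toluene at B3LYP-D3(BJ)/def2-SVP, in electronic energy, moves the barrier, counted from the reactant at its lowest located minimum, by 0.2 kcal/mol, which counts as about the same. Now for the height itself, in the gas phase again. In the calculation, the barrier in electronic energy above the minimum at the reactant end of the path in the gas phase, always with the saddle point and the minima on both sides as optimised at B3LYP-D3(BJ)/def2-SVP, comes to 27.2 kcal/mol at B3LYP-D3(BJ)/def2-SVP, 24.4 kcal/mol at B3LYP-D3(BJ)/6-31G(d), 30.9 kcal/mol at M06-2X/6-31G(d), 31.5 kcal/mol at ωB97X-D/6-311+G(d,p) and 26.5 kcal/mol at B3LYP-D3(BJ)/def2-TZVP. The blind forecast of 30.0 kcal/mol for the barrier in electronic energy above the minimum at the reactant end of the path at B3LYP-D3(BJ)/def2-TZVP//B3LYP-D3(BJ)/def2-SVP in the gas phase lies 3.5 kcal/mol over the calculated value.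

Across the whole step, the calculation has a reaction energy of -21.7 kcal/mol in electronic energy between the minima at the two ends of the path at B3LYP-D3(BJ)/def2-TZVP//B3LYP-D3(BJ)/def2-SVP in the gas phase.

Now let us go to the geometry and take the carbon-oxygen bond. The path opens with O9-C8 at 1.41 Å at the reactant end of the path, and the saddle point has O9-C8 at 1.79 Å at the transition state. The forecast of 1.95 Å for O9-C8 is 0.16 Å longer than the calculated value. For the new carbon-carbon bond, the path closes on C6-C3 at 1.52 Å at the product end of the path, and the saddle point has C6-C3 at 2.22 Å at the transition state. The forecast of 2.25 Å for C6-C3 is 0.03 Å longer than the calculated value and counts as a hit.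

Next come the electrons. By bond order is meant the Wiberg bond order in the IAO basis, by charge the IAO charge, at B3LYP-D3(BJ)/def2-SVP. On the oxygen, the calculation has a charge of -0.33 e on O9 at the reactant end of the path and a charge of -0.40 e on O9 at the transition state. On the methylene carbon, we find a charge of -0.05 e on C8 at the reactant end of the path and a charge of -0.12 e on C8 at the transition state.

Let us write the bond orders around the ring on the board. The optimised saddle point has a C5-O9 bond order of 1.34 and a C8-C2 bond order of 1.35. Going on around the ring, the same structure has a C6-C5 bond order of 1.49 and a C2-C3 bond order of 2.45. For the two bonds that we drew as forming and breaking, the calculation has a C6-C3 bond order of 0.32 and an O9-C8 bond order of 0.53.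

How far have those two come? C6-C3 has covered 33% of the way to its product bond order, and O9-C8 has covered 44% of the way to its product bond order. On average the two forming and breaking bonds stand at 38% of their change in bond order. The blind forecast that the transition state would be central does not hold: the saddle point is early.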